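Take a look at the ring as drawn, class: `C[C:8]1=[CH:3][C@@H:4]([Si:6](C)(C)C)[CH:1]=[CH:2]1`. How many ring atoms do you count? Five, all of them carbon. C4 carries the trimethylsilyl group and one hydrogen, and it is the one ring carbon with no double bond. Its ring neighbours are C3 and C1, each with one hydrogen. C8 carries the methyl group and shares a double bond with C3. The other double bond joins C1 and C2, and C2 is joined to C8 by a single bond.

Now compare the product end: `C[C:8]1=[CH:2][C@H:1]([Si:6](C)(C)C)[CH:4]=[CH:3]1`. Where has the silyl group gone? It stands on C1, the ring neighbour of C4, and C1 and C4 remain bonded to each other. The methyl group stays on C8. So the silicon has crossed one ring bond: Si6-C1 forms and Si6-C4 breaks. What happens to the double bonds? They have moved as well. C4-C3 rises to a double bond, and C2-C8 rises to a double bond. C1-C2 drops to a single bond, and C8-C3 drops to a single bond.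

That leaves three open questions for you. Where on the path does the transition state lie? How high is it? And do the two silicon-carbon bonds change together or one after the other?

We need two conventions for the walk along the path. Energies are given in electronic energy at B3LYP-D3(BJ)/def2-SVP in the gas phase, unless something else is named, and a barrier is counted from the minimum at the reactant end of the path. In the same way, bond orders are Wiberg bond orders in the IAO basis and charges are IAO charges.

Begin at the reactant end of the stretch and keep your eye on Si6 and its two ring carbons, C4 and C1. What are the two distances, and what bond orders go with them? At 2% of the stretch of the path in which the bonds change the electronic energy at B3LYP-D3(BJ)/def2-SVP in the gas phase is 4.8 kcal/mol above the minimum at the reactant end of the path, with Si6-C1 at 2.62 Å (bond order 0.07), Si6-C4 at 1.97 Å (0.71).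

Next, go to the top of the climb and look at the same two contacts of Si6. At 50% of that stretch the energy is 15.7 kcal/mol, with Si6-C1 at 2.20 Å (bond order 0.38), Si6-C4 at 2.20 Å (0.39).

Where does that place the saddle point? The transition state lies at 50% of the stretch of the path in which the bonds change, and judged by how far the bond changes have come, the transition state is central. How high is it? The climb comes out as a 15.7 kcal/mol barrier in electronic energy above the minimum at the reactant end of the path at B3LYP-D3(BJ)/def2-SVP in the gas phase, next to a 14.5 kcal/mol barrier in electronic energy above the minimum at the reactant end of the path at ωB97M-V/def2-TZVP//B3LYP-D3(BJ)/def2-SVP in the gas phase.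

Is there a resting place anywhere on the way across? The path has a single stage.

Now for the sequence of the two silicon-carbon bonds. How do they compare at the saddle point? At the transition state, Si6-C4 and Si6-C1 are about equally far along. And where does each one pass the midpoint of its change? Si6-C4 reaches half of its change at 49% of the stretch of the path in which the bonds change, and Si6-C1 reaches half of its change at 51% of that stretch. What about the path as a whole? Along the path Si6-C4 and Si6-C1 change together.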